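You begin with the bonds that have to be made and broken, and you read them by their atom labels in this reaction: `[OH:5][CH3:7].N/[N:3]=[CH:2]/N>>[O:5]=[CH2:7].N[NH:3][CH2:2]N`. What changes in this step is this: a carbon-hydrogen bond forms, a hydrogen-nitrogen bond forms, a carbon-hydrogen bond breaks, a hydrogen-oxygen bond breaks, a carbon-oxygen single bond becomes a double bond and a carbon-nitrogen double bond becomes a single bond; the class of this step holds steps that start from two molecules, taken from a public data set and computed anew, that share one pattern of such changes with it. Membership goes by the changing bonds and by which of them share an atom, not by what else the molecules bear; the largest member has 8 non-hydrogen atoms. H7-C2 and H5-N3 are the two bonds to form, C7-H7 and O5-H5 the two to break. What are the two molecules? One is methanol, `[CH3:7][OH:5]`: C7 carries three hydrogens, H7 among them, and O5 carries H5. Its partner, `N/[CH:2]=[N:3]/N`, has a double bond between C2 and N3. What sits on those two atoms? C2 bears one hydrogen and an amino group, and N3 bears an amino group of its own. Where does each hydrogen go? H7 passes from C7 to C2, and H5 passes from O5 to N3. At the saddle point the reacting atoms form a ring of six atoms: H7, C2, N3, H5, O5 and C7. What do you get? C7-O5 rises to a double bond in formaldehyde, `[CH2:7]=[O:5]`, where C7 bears two hydrogens. C2-N3 drops to a single bond in `N[CH2:2][NH:3]N`, where C2 now bears two hydrogens and N3 bears the former H5. On geometries from B3LYP-D3(BJ)/def2-SVP throughout: electronic energies in the gas phase, with barriers from the separated molecules. This step's barrier is 29.0 kcal/mol at B3LYP/def2-SVP and 24.3 kcal/mol at B3LYP-D3(BJ)/def2-SVP: it moves by -4.7 kcal/mol. The class's own record, 31 steps computed alike: a median move of -4.7 kcal/mol, eight of ten from -5.7 kcal/mol to -3.8 kcal/mol: this step lies inside that span. The barrier at B3LYP-D3(BJ)/def2-SVP of a next step computed alike is estimated by its barrier at B3LYP/def2-SVP with the class's median added, give or take 1.0 kcal/mol: eight of ten or more of the counted steps lay inside. With nothing added this step's barriers at B3LYP/def2-SVP and at B3LYP-D3(BJ)/def2-SVP lie 4.7 kcal/mol apart; the class's median added gives a sum of 24.3 kcal/mol, 0.0 kcal/mol away: within the allowance. This step belongs to the 31 steps counted.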